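The first thought on seeing `n1n(C[CH2:3][S:6]S(=O)(O)=O)/c(=N/[H])sc1SCC.O=C1c2ccccc2C(=O)[N:9]1[O:5]>>n1n(C[CH:3][S:6]S(=O)(=O)O)/c(=N/[H])sc1SCC.C1([N:9]([OH:5])C(=O)c2ccccc12)=O` would be that the oxygen radical O5 of the phthalimide oxyl should remove H3 from C3 next to S6. Read left to right, the step is a hydrogen atom transfer to the phthalimide N-oxyl radical. The forecaster had the drawings, the changing bonds, the method and the questions, and no number.

The forecaster reasoned that a lone pair of S6 should stabilise the developing carbon radical. That donation would weaken the C3-H3 bond relative to a plain alkane. The forecaster argued that the sulfonyl group on S6 should reduce this donation through strong electron withdrawal. It also thought that this group would make C3 less hydridic. An electrophilic oxyl was expected to prefer electron-rich hydrogens, and the forecaster reasoned that the transition state should have polar character. The forecaster judged that the ring-bearing methylene group should add mild inductive withdrawal.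

For the geometry, the forecaster judged the new oxygen-hydrogen bond of the hydroxy imide to be fairly weak for its type. It expected the step to cost energy. The forecaster pictured a slightly late transition state, with H3 a little past the midpoint and closer to O5 than to C3. The forecaster argued that H3-O5 should be shorter than C3-H3 in the transition state because an oxygen-hydrogen bond would be intrinsically shorter.

For the barrier, the forecaster thought that the polar mismatch should raise the electronic part somewhat. Loss of zero-point energy in the stretching mode was thought to lower it. A tighter arrangement at the saddle point should add a small entropic cost. The forecaster reasoned that the acidic hydroxyl group and the imine hydrogen might bind the two molecules before reaction, and that this binding might be partly lost at the transition state.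

Barriers are counted from the partners' complex, as gas-phase free energy (low modes after Grimme, 298 K, 1 atm). The structures and energies were computed with OrbMol v2, which is a neural network potential. The potential imitates ωB97M-V/def2-TZVPD. Each electronic energy includes a correction from a small network trained on like steps at the potential's target DFT level.

The bond under attack appears with C3-H3 at 1.09 Å at the path's reactant end. Next comes C3-H3 at 1.29 Å in the transition state: the forecast of 1.31 Å for C3-H3 proved 0.02 Å too long. The new bond appears in the hydroxy imide with an H3-O5 length of 0.98 Å at the product end of the path. Its counterpart in the saddle structure is H3-O5 at 1.25 Å at the saddle: the guess of 1.22 Å for H3-O5 ended up 0.03 Å too short.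

The link between the radical carbon and its sulfur also has computed values, namely C3-S6 at 1.82 Å at the start of the path, C3-S6 at 1.75 Å in the transition state and C3-S6 at 1.71 Å at the product end of the path. On the oxyl side, the optimised structures have N9-O5 at 1.25 Å at the start of the path, N9-O5 at 1.33 Å in the transition structure and N9-O5 at 1.36 Å at the path's product end.

The energy balance of the step as drawn is a 12.2 kcal/mol reaction energy between the minima at either end, with the products still together as one complex. The calculation assigns the step a barrier that comes to 20.2 kcal/mol, and the blind guess of 16.0 kcal/mol for the barrier turned out 4.2 kcal/mol too low. The barrier counts from one arrangement and conformer of the partners, and a lower one is not ruled out. A hydrogen bond that is not drawn joins a hydroxyl hydrogen that stays on its atom to a carbonyl oxygen (two bonds from N9) at all three points. The thermal terms stem from the uncorrected potential.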